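`[CuH:5]<-1(<-[CH:3](CN(C)[C@H]2[C@H](CCCC2)NC(=O)c2ccc(Cl)c(Cl)c2)=[CH2:4]1)<-[C:2]1N(c2c(cccc2C)C)C=CN1c1c(C)cccc1C`

Your organic partner is a terminal alkene, C3-C4, held side-on on Cu5. At C3 hangs a methylene group leading to a tertiary amine, whose nitrogen bears a methyl group and a cyclohexane ring, and the neighbouring ring carbon carries a dichlorobenzamide group. Here is the step. `[CuH:5]<-1(<-[CH:3](CN(C)[C@H]2[C@H](CCCC2)NC(=O)c2ccc(Cl)c(Cl)c2)=[CH2:4]1)<-[C:2]1N(c2c(cccc2C)C)C=CN1c1c(C)cccc1C>>[Cu:5](<-[C:2]1N(c2c(cccc2C)C)C=CN1c1c(C)cccc1C)[C@@H:3]([CH3:4])CN([C@H]1[C@@H](NC(=O)c2ccc(c(c2)Cl)Cl)CCCC1)C`. What else sits on the metal? You find H5 directly on Cu5, and the ligands on Cu5 at the start include a dixylyl imidazolylidene carbene. Each nitrogen of that ring carries an aryl group with methyl groups on both ortho positions, and C2 is the carbon lent to Cu5. What kind of step do you have here? The change drawn is an insertion of an alkene into a copper-hydrogen bond that leaves copper on the inner carbon. Which atoms change partners? As drawn, C4-H5 forms while Cu5-H5 and Cu5-C4 break. Look at the end form: Cu5 now holds C3, a stereocentre, and C4 has become a methyl group. What does the drawing leave open? The direction of addition was set by the drawing and not found by the calculation, and the direction with Cu5 on C4 is not told here, and no other reactive group of the molecule was tried. How were the shapes and energies obtained? Behind both energies and geometries stands the neural network potential OrbMol v2; OrbMol v2 imitates ωB97M-V/def2-TZVPD, and a small network trained at that level on similar steps corrected both geometries and energies. What about the electrons? All three points were computed with paired spins, as a singlet. Now follow the atoms, beginning with the hydrogen: how does its contact with the metal change? Cu5-H5 passes from 1.56 Å at the start to 1.60 Å at the transition state. And the metal's hold on C4? At the start Cu5-C4 is 2.01 Å, at the saddle point 2.00 Å. How far has the new contact come? C4-H5 is 1.61 Å at the transition state. What happens inside the alkene? C3-C4 goes from 1.39 Å at the start to 1.45 Å at the transition state. And the carbene carbon? Cu5-C2 is 1.91 Å in the transition state. What can you say of the shape at the end? No bond lengths are given for the end, as too few were checked. How much does the passage cost? Counting starts at the starting form, with gas-phase electronic energy. From the starting form you face a climb of 15.6 kcal/mol to the saddle point. The path started from a single starting conformer. Where does the path finish? Counted from the start, the final form is 18.5 kcal/mol lower, and the end form then faces an activation barrier of 34.1 kcal/mol for the way back. What is left to remember? Zero-point energy is not part of the electronic energies, while a hydrogen moves in this step.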